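The reaction as drawn is `C/[CH:5]=[N+:1](/C)[O-:3].COC(C[C:4]#[CH:2])OC>>COC(C[C:4]1=[CH:2][C@H:5](C)[N:1](C)[O:3]1)OC`. On the left, C5 carries a methyl group and one hydrogen and is double-bonded to N1, which bears the formal positive charge, a second methyl group and the formally negative oxygen O3. In the other molecule, the triple bond joins C2, which carries one hydrogen, to C4, which carries a methylene group. That methylene group is bonded to a carbon bearing two methoxy groups and one hydrogen. As drawn, from left to right, this step is a 1,3-dipolar cycloaddition of a nitrone to an alkyne. Two bonds form, C5-C2 and O3-C4, and they close a five-membered ring in the product. C5-N1 drops to a single bond, and C2-C4 drops to a double bond. In the product, C4 carries O3 and the methylene group, C2 keeps its hydrogen, and C5 keeps its methyl group. At the saddle point, the reacting atoms form a ring of five atoms.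

The saddle point and the minima on both sides were optimised at B3LYP-D3(BJ)/def2-SVP, and each further level is a single point on those structures. How high is the barrier, and how much energy does the step release? How far do these numbers differ from level to level? The level is B3LYP-D3(BJ)/def2-SVP in the gas phase, the energies are given in electronic energy and a barrier is counted from the separated molecules, unless something else is named. For this step the calculation gives a barrier that comes to 5.5 kcal/mol in electronic energy above the separated molecules at B3LYP-D3(BJ)/def2-SVP in the gas phase. The step as a whole comes with a reaction energy that comes to -51.7 kcal/mol in electronic energy between the separate, relaxed molecules of the two sides at B3LYP-D3(BJ)/def2-SVP in the gas phase.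

The next level in the series is M06-2X/6-311+G(d,p). Here the step has a barrier that comes to 11.5 kcal/mol in electronic energy above the separated molecules at M06-2X/6-311+G(d,p)//B3LYP-D3(BJ)/def2-SVP in the gas phase. With B3LYP-D3(BJ)/def2-SVP as the reference, M06-2X/6-311+G(d,p)//B3LYP-D3(BJ)/def2-SVP gives a barrier, counted from the separated molecules, that is 6.0 kcal/mol higher, in electronic energy in the gas phase. The step as a whole here carries a reaction energy that comes to -49.9 kcal/mol in electronic energy between the separate, relaxed molecules of the two sides at M06-2X/6-311+G(d,p)//B3LYP-D3(BJ)/def2-SVP in the gas phase.

One basis set on comes M06-2X/def2-TZVP. The saddle point now stands at a barrier that comes to 13.6 kcal/mol in electronic energy above the separated molecules at M06-2X/def2-TZVP//B3LYP-D3(BJ)/def2-SVP in the gas phase. With B3LYP-D3(BJ)/def2-SVP as the reference, M06-2X/def2-TZVP//B3LYP-D3(BJ)/def2-SVP gives a barrier, counted from the separated molecules, that is 8.1 kcal/mol higher, in electronic energy in the gas phase. The series closes with a reaction energy that comes to -48.3 kcal/mol in electronic energy between the separate, relaxed molecules of the two sides at M06-2X/def2-TZVP//B3LYP-D3(BJ)/def2-SVP in the gas phase.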